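Look at what is on the board: `COC(=O)[c:7]1c(=O)o[cH:9][cH:3][cH:4]1.O=[N+]([O-])[CH:6]=[CH2:1]>>COC(=O)[C@:7]12C(=O)O[C@H:9]([CH:3]=[CH:4]1)[C@@H:6]([N+](=O)[O-])[CH2:1]2`. In the ring, C7 carries the ester group and sits next to the ring carbonyl group, while C9 is bonded to the ring oxygen. In the partner, C6 carries the nitro group and C1 is a plain methylene end. Which bonds must form? C7-C1 and C9-C6 are the two new bonds. C1-C6, C7-C4 and C3-C9 drop to single bonds, and C4-C3 rises to a double bond. The step drawn here, read from left to right, is a Diels-Alder reaction of a 2-pyrone with an alkene.

What should you expect from the structures alone? The forecaster reasoned that the ring carbonyl and the ester group would pull electron density out of the ring, and that the nitro group would pull density out of the alkene. It reasoned that neither partner would be a strong donor, so the barrier should be noticeably higher than for an activated pairing. The forecaster judged the cost of disturbing the ring's pi system to be modest. It expected a clearly downhill reaction, and it reasoned that the bicyclic product and the substituted carbons of the new bonds would cost part of that gain.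

So how high is the barrier? Before you answer, fix the convention: what follows is electronic energy at ωB97M-V/def2-TZVP on geometries from B3LYP-D3(BJ)/def2-SVP in the gas phase wherever nothing else is named, with each barrier counted from the separated molecules. The calculation finds an 18.2 kcal/mol barrier in electronic energy above the separated molecules at ωB97M-V/def2-TZVP//B3LYP-D3(BJ)/def2-SVP in the gas phase. The blind forecast of 20.0 kcal/mol for the barrier in electronic energy above the separated molecules at ωB97M-V/def2-TZVP//B3LYP-D3(BJ)/def2-SVP in the gas phase was 1.8 kcal/mol too high, which counts as a hit.

Now walk up the ladder of energies. The first rung is a 19.6 kcal/mol barrier in electronic energy with zero-point energy above the separated molecules at ωB97M-V/def2-TZVP//B3LYP-D3(BJ)/def2-SVP in the gas phase. The enthalpy of activation is the heat content of the saddle point minus that of the starting molecules, with the zero-point and thermal energy of their motions included. On that rung you read an 18.9 kcal/mol barrier in enthalpy above the separated molecules at ωB97M-V/def2-TZVP//B3LYP-D3(BJ)/def2-SVP in the gas phase. Then comes a 33.7 kcal/mol barrier in free energy (harmonic, 1 atm) above the separated molecules at ωB97M-V/def2-TZVP//B3LYP-D3(BJ)/def2-SVP in the gas phase. Change the standard state and you have a 31.8 kcal/mol barrier in free energy (harmonic, 1 M) above the separated molecules at ωB97M-V/def2-TZVP//B3LYP-D3(BJ)/def2-SVP in the gas phase. Treat the low modes differently and you reach a 34.0 kcal/mol barrier in free energy (low modes after Grimme, 1 atm) above the separated molecules at ωB97M-V/def2-TZVP//B3LYP-D3(BJ)/def2-SVP in the gas phase. The last rung is a 32.1 kcal/mol barrier in free energy (low modes after Grimme, 1 M) above the separated molecules at ωB97M-V/def2-TZVP//B3LYP-D3(BJ)/def2-SVP in the gas phase.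

And where do you start counting? The two partners can also begin as a complex, and from there you get a 23.9 kcal/mol barrier in electronic energy above the complex of the two partners at ωB97M-V/def2-TZVP//B3LYP-D3(BJ)/def2-SVP in the gas phase. Counted from the complex of the two partners the barrier in electronic energy at B3LYP-D3(BJ)/def2-SVP in the gas phase is 7.9 kcal/mol higher than counted from the separated molecules. Keep basis-set superposition in mind: with a double-zeta basis, partners that sit close use each other's basis functions, so the complex and the saddle point both come out a few kcal/mol too low relative to the separated molecules.

Where does the step lead? The path ends with a -26.2 kcal/mol reaction energy in electronic energy between the minima at the two ends of the path at ωB97M-V/def2-TZVP//B3LYP-D3(BJ)/def2-SVP in the gas phase. The step also shows a -18.9 kcal/mol reaction energy in electronic energy between the minima at the two ends of the path at B3LYP-D3(BJ)/def2-SVP in the gas phase. You can note a -31.9 kcal/mol reaction energy in electronic energy between the separate, relaxed molecules of the two sides at ωB97M-V/def2-TZVP//B3LYP-D3(BJ)/def2-SVP in the gas phase. The blind forecast of -22.0 kcal/mol for the reaction energy in electronic energy between the separate, relaxed molecules of the two sides at ωB97M-V/def2-TZVP//B3LYP-D3(BJ)/def2-SVP in the gas phase was 9.9 kcal/mol too high.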